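`[NH:5]=[NH+:9][NH-:6].COC(=O)[CH:4]=[CH2:7]`

The methoxycarbonyl group sits on C4 of the alkene `COC(=O)[CH:4]=[CH2:7]`, and the other alkene carbon, C7, is a methylene end with two hydrogens. In `[NH:5]=[NH+:9][NH-:6]` a chain of three nitrogens, each carrying one hydrogen, has the formal plus charge on the middle atom N9 and the formal minus charge on the end atom N6, while the other end atom, N5, is double-bonded to N9. The product as drawn is `COC(=O)[C@@H:4]1[NH:6][NH:9][NH:5][CH2:7]1`. The step drawn here, read from left to right, is a 1,3-dipolar cycloaddition of an azimine to an alkene. Two bonds form: N5-C7 joins one end of the nitrogen chain to the methylene end, and N6-C4 joins the other end of the chain to the carbon bearing the ester group. These new bonds close a ring of five atoms, three nitrogens and two carbons. C7-C4 drops to a single bond, and N5-N9 drops to a single bond. The product carries no formal charge. C4 is a stereocentre in the product, drawn as one configuration. Both reaction energies are taken between the separate, relaxed molecules of the two sides, the reactant side's energy being taken off the product side's; a single level serves throughout, B3LYP-D3(BJ)/def2-SVP in the gas phase, for geometries and harmonic frequencies too; the class is one in which two molecules become one. A correction of +4.7 kcal/mol leads from this step's reaction energy of -34.8 kcal/mol in electronic energy to -30.1 kcal/mol with zero-point energy. Every vibration keeps some energy even at absolute zero, its zero-point energy; one molecule made from two has more vibrations than the two had together. Class aside, over 22,029 computed steps in which two molecules become one, none larger than 28 non-hydrogen atoms, the correction has a median of +4.5 kcal/mol, and four in five lie between +3.4 kcal/mol and +5.6 kcal/mol; a step of an unknown class can go by this: add 4.5 kcal/mol to its electronic reaction energy, give or take 1.1 kcal/mol. That margin comes from the classes counted, most of them cycloadditions, and holds less often outside them. Among 232 counted steps of this class the median correction is +4.6 kcal/mol; +4.2 kcal/mol to +5.1 kcal/mol holds four in five; the step told here stands inside that range. To estimate the reaction energy with zero-point energy of a further step of this class, add 4.6 kcal/mol to its electronic reaction energy and allow 0.5 kcal/mol, as far as that range reaches from the median; a margin here is on the correction alone, not on the reaction energy's own accuracy. On this step the coarser rule gives -30.3 kcal/mol against -30.1 kcal/mol computed: 0.2 kcal/mol apart, inside the coarser rule's margin of 1.1 kcal/mol. By the class's median, -34.8 kcal/mol plus 4.6 kcal/mol, the estimate for this step is -30.2 kcal/mol: a gap of 0.1 kcal/mol to the computed -30.1 kcal/mol, inside the class's margin of 0.5 kcal/mol; of the two the class's rule lands nearer.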